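The bonds to be made and broken are named by the atom labels of the reaction `C[CH2:2][NH:1][CH:5](O)[CH3:9]>>C/[CH:2]=[NH+:1]\[CH-:5]O.[CH4:9]`. Its class: steps of two public data sets, computed anew, in which bonds between the same elements form, break and change their order in the same pattern.

The reactant `C[CH2:2][NH:1][CH:5]([CH3:9])O` is a neutral open-chain secondary amine in which N1 carries one hydrogen and two carbon substituents. One substituent is an ethyl group attached through its methylene carbon C2, and H2 is one of the two hydrogens on C2. The other substituent is C5, a saturated carbon that bears a hydroxyl group, one hydrogen and the methyl carbon C9. Two bonds break: C5-C9 and C2-H2. One bond forms: C9-H2, which joins the methyl carbon to the hydrogen taken from C2. C2 and C5 are not bonded to each other; N1 links them, so H2 and C9 start on two carbons separated by the nitrogen. At the saddle point the reacting atoms form a ring of five atoms: C2, N1, C5, C9 and H2.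

C9 leaves with H2 as methane, `C`, a separate molecule. The other product is `C/[CH:2]=[NH+:1]\[CH-:5]O`. In it, C2-N1 rises to a double bond. N1 keeps its hydrogen and bears a formal positive charge, and C2 keeps its methyl group and one hydrogen. C5 bears a formal negative charge beside its hydroxyl group and its hydrogen. C5-N1 is drawn as a single bond on both sides of the reaction. The two formal charges stand on neighbouring atoms, and the molecule is neutral overall.

Electronic energies in the gas phase, barriers from the minimum at the reactant end of the path; both levels on geometries from B3LYP-D3(BJ)/def2-SVP. At M06-2X/def2-TZVP this step's barrier is 82.4 kcal/mol, at ωB97M-V/def2-TZVP 82.6 kcal/mol: a move by +0.2 kcal/mol. The class's own record, 79 steps computed alike: a median move of +0.4 kcal/mol, eight of ten from -0.1 kcal/mol to +0.8 kcal/mol: this step lies inside that span. The class's median move, +0.4 kcal/mol, is small: what counts on a next step of this class computed alike is the allowance: the barrier at M06-2X/def2-TZVP with the median added came within 0.5 kcal/mol of the barrier at ωB97M-V/def2-TZVP in eight of ten or more of these steps. For this step the sum is 82.8 kcal/mol and the barrier at ωB97M-V/def2-TZVP 82.6 kcal/mol: 0.2 kcal/mol apart, within the allowance; taken as it is, the barrier at M06-2X/def2-TZVP misses that at ωB97M-V/def2-TZVP by 0.2 kcal/mol; this step is itself among the 79 steps counted.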